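Which bonds change in `C1CC1[N+:2](=[CH2:3])[O-:1].C1COC([C:5]#[CH:7])O1>>C1COC([C:5]2=[CH:7][O:1][N:2](C3CC3)[CH2:3]2)O1`, what do two kinds of calculation give for the barrier of this step, and what carries over to a next step of its class? On N2 of `[CH2:3]=[N+:2]([O-:1])C1CC1` sits a cyclopropyl group; N2 carries the formal positive charge, its neighbour O1 carries the formal negative charge, and its neighbour C3 is a methylene end joined to N2 by a double bond. In `[CH:7]#[C:5]C1OCCO1` the triple bond runs between C5 and C7: C7 is the terminal carbon with one hydrogen, and C5 bears a dioxolane ring, attached through the ring carbon that stands between its two oxygens. The step drawn here, read from left to right, is a 1,3-dipolar cycloaddition of a nitrone to an alkyne. Two bonds form: C3-C5 joins the methylene end to the alkyne carbon that bears the dioxolane, and O1-C7 joins the oxygen to the terminal carbon. C3-N2 drops to a single bond, and C5-C7 drops to a double bond. The product is a new five-membered ring with no formal charges: N2 bears the cyclopropyl group, C5 the dioxolane, C7 its one hydrogen and O1, and C3 two hydrogens. Barriers from the complex of the two partners, in electronic energy, in the gas phase, on geometries optimised at B3LYP-D3(BJ)/def2-SVP. From B3LYP-D3(BJ)/def2-SVP to B3LYP-D3(BJ)/def2-TZVP this step's barrier goes from 13.6 kcal/mol to 16.4 kcal/mol: by +2.8 kcal/mol. For that change the class's median is +1.9 kcal/mol over 55 steps computed alike; eight of ten lie between +1.3 kcal/mol and +2.7 kcal/mol; this step lies over the upper end of that span. What carries over to a next step computed alike is the barrier at B3LYP-D3(BJ)/def2-SVP plus the class's median, with an allowance of 0.8 kcal/mol, as an estimate of the barrier at B3LYP-D3(BJ)/def2-TZVP: eight of ten or more of the counted steps lay inside. With no median added, this step's two barriers, 13.6 kcal/mol and 16.4 kcal/mol, are 2.8 kcal/mol apart; the median puts the sum at 15.5 kcal/mol, a distance of 0.9 kcal/mol: outside the allowance. The 55 steps counted do not include this step.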